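`Fc1ccc([N:1]=[N+:4]=[N-:9])cc1.C1CC1[C:2]#[CH:5]>>Fc1ccc(-[n:1]2[n:4][n:9][cH:5][c:2]2C2CC2)cc1`

`Fc1ccc([N:1]=[N+:4]=[N-:9])cc1.COC[C:2]#[CH:5]>>COC[c:2]1[n:1](-c2ccc(F)cc2)[n:4][n:9][cH:5]1`

Read from left to right, both reactions drawn here are of one class: each is a 1,3-dipolar cycloaddition of an azide to an alkyne.

The single change between the two structures is the group on C2 of the alkyne: a cyclopropyl ring in the cyclopropyl member, a methoxymethyl chain in the methoxymethyl member. The rest of the drawing is shared. The azide partner in each is para-fluorophenyl azide, a benzene ring bearing fluorine para to the azide chain. That chain runs N1, N4, N9, with N1 attached to the aryl ring, N4 in the middle and N9 at the free end. The alkyne partner in each is terminal: C5 carries a hydrogen, C2 carries the varied group, and C2-C5 is the triple bond. In each reaction two new bonds form, N1-C2 and N9-C5, and the drawing breaks no bond outright. In the cyclopropyl member, a carbon of the three-membered ring is bonded to C2. In the methoxymethyl member, a methylene carbon is bonded to C2, and that carbon bears the oxygen of a methyl ether. The varied group therefore stands directly on an atom that takes on a new bond. Each product is a triazole, a ring of five atoms in the order N1, N4, N9, C5, C2. In that ring N1 carries the aryl group, C2 the varied group and C5 the hydrogen.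

The level B3LYP-D3(BJ)/def2-SVP and the gas phase apply to every barrier here; no structure is optimised anew for the other kind of energy: geometries and harmonic frequencies are those of B3LYP-D3(BJ)/def2-SVP; no lower barrier is named where the two lie within 1.0 kcal/mol; both members' barriers are counted from the separated molecules; the free energies are for 298.15 K, each molecule taken as an ideal gas at 1 atm; at the saddle point the two molecules move as one: of two molecules' translation and rotation only one molecule's is left, and the free energy counts that loss where the electronic energy does not.

The cyclopropyl member's barrier stands at 13.2 kcal/mol and the methoxymethyl member's at 10.1 kcal/mol in electronic energy; the gap is 3.1 kcal/mol, and the lower barrier is the methoxymethyl member's.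

In free energy, the cyclopropyl member has a barrier of 25.8 kcal/mol and the methoxymethyl member one of 23.5 kcal/mol; between the two lies a gap of 2.3 kcal/mol, the methoxymethyl member being the lower.

Going from electronic energy to free energy, the barrier of the cyclopropyl member moves by +12.6 kcal/mol, that of the methoxymethyl member by +13.4 kcal/mol; taken as the methoxymethyl member's barrier less the cyclopropyl member's, the gap is -3.1 kcal/mol in electronic energy and -2.3 kcal/mol in free energy, a move of 0.8 kcal/mol.

With 420 pairs of 327 reactions of this class counted, a gap moves by 0.5 kcal/mol in the median where a barrier moves by 12.5 kcal/mol (sizes alone), and by 1.0 kcal/mol or less in eight pairs of ten; where the gap is called in electronic energy, in 226 pairs, the order holds in free energy in 165, turns in 3 and is too close to call in 58; this pair is one of those counted.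

When a further pair of the class is taken up, the gap in electronic energy carries over to free energy as it is, within 1.0 kcal/mol in eight cases of ten; against a gap's 0.5 kcal/mol, a barrier's own median move is 12.5 kcal/mol: twice as much or more; these numbers are on the change of the kind of energy alone, not on how true the harmonic treatment is.

Worked on this pair: a move of 0.8 kcal/mol, within the allowance of 1.0 kcal/mol; the order of the two holds, with the methoxymethyl member the lower in electronic energy as in free energy.

How often such an estimate holds was counted on some computed cases of the class; for further cases it may hold less often.

On the same geometries the more reliable ωB97M-V/def2-TZVP gives electronic barriers of 19.2 kcal/mol for the cyclopropyl member and 17.4 kcal/mol for the methoxymethyl member. In free energy, by the same corrections as above, they become 31.8 kcal/mol for the cyclopropyl member and 30.8 kcal/mol for the methoxymethyl member, so there the two barriers are too close to rank.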